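`Clc1ccc(-[c:6]2nc[cH:1][n:7][n:8]2)cc1.CCO[C:5]#[CH:2]`

C6-C2 and C1-C5 have to form and C6-N8 and N7-C1 have to break in `Clc1ccc(-[c:6]2nc[cH:1][n:7][n:8]2)cc1.CCO[C:5]#[CH:2]>>CCO[c:5]1[cH:1]cn[c:6](-c2ccc(Cl)cc2)[cH:2]1.[N:7]#[N:8]`. Read the left side. In the six-membered ring with three nitrogens, C6 carries the chlorophenyl group and C1 carries a hydrogen. These two carbons are linked through N8 and N7 on one side of the ring, and through the third nitrogen and one more carbon on the other. In the alkyne, C5 bears the ethoxy group and C2 bears a hydrogen. So C2 joins C6 and C5 joins C1, N7 and N8 leave as dinitrogen, and the new six-membered ring holds one nitrogen, with the ethoxy group on C5 and the chlorophenyl group on C6.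

As drawn, from left to right, this step is a Diels-Alder reaction of a triazine or pyridazine with an alkyne in which dinitrogen leaves in the same kinetic step. From the saddle point the path followed at this level leads down to the aromatic ring and dinitrogen and passes the bicyclic adduct's geometry without stopping at a minimum.

The saddle point and the minima on both sides were optimised at B3LYP-D3(BJ)/def2-SVP, and every other level here is a single point on those geometries. Open questions for these notes: how high is the barrier at the geometry's own level, what does each other level give, and how far does each one lie from that starting number? Convention for everything below: the level is B3LYP-D3(BJ)/def2-SVP in the gas phase, the energies are given in electronic energy and a barrier is counted from the separated molecules, unless something else is named.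

The geometry's own level gives a 19.5 kcal/mol barrier in electronic energy above the separated molecules at B3LYP-D3(BJ)/def2-SVP in the gas phase. Now the single points, taken name by name. The list opens with a 26.7 kcal/mol barrier in electronic energy above the separated molecules at B3LYP/6-31G(d)//B3LYP-D3(BJ)/def2-SVP in the gas phase. Next in line stands a 28.3 kcal/mol barrier in electronic energy above the separated molecules at B3LYP/def2-SVP//B3LYP-D3(BJ)/def2-SVP in the gas phase. Then comes a 22.3 kcal/mol barrier in electronic energy above the separated molecules at B3LYP-D3(BJ)/def2-TZVP//B3LYP-D3(BJ)/def2-SVP in the gas phase. The last two names bring other functionals, and the calculation arrives at a 16.3 kcal/mol barrier in electronic energy above the separated molecules at PBE0-D3(BJ)/def2-SVP//B3LYP-D3(BJ)/def2-SVP in the gas phase. The final entry is a 22.7 kcal/mol barrier in electronic energy above the separated molecules at ωB97X-D/def2-SVP//B3LYP-D3(BJ)/def2-SVP in the gas phase.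

Now the reaction energies, in the same order of names. The geometry's own level has a -106.2 kcal/mol reaction energy in electronic energy between the separate, relaxed molecules of the two sides at B3LYP-D3(BJ)/def2-SVP in the gas phase. The list continues with a -103.9 kcal/mol reaction energy in electronic energy between the separate, relaxed molecules of the two sides at B3LYP/6-31G(d)//B3LYP-D3(BJ)/def2-SVP in the gas phase. After that stands a -102.9 kcal/mol reaction energy in electronic energy between the separate, relaxed molecules of the two sides at B3LYP/def2-SVP//B3LYP-D3(BJ)/def2-SVP in the gas phase. Then there is a -106.1 kcal/mol reaction energy in electronic energy between the separate, relaxed molecules of the two sides at B3LYP-D3(BJ)/def2-TZVP//B3LYP-D3(BJ)/def2-SVP in the gas phase. For the other two functionals, the calculation has a -107.6 kcal/mol reaction energy in electronic energy between the separate, relaxed molecules of the two sides at PBE0-D3(BJ)/def2-SVP//B3LYP-D3(BJ)/def2-SVP in the gas phase. The list closes with a -108.5 kcal/mol reaction energy in electronic energy between the separate, relaxed molecules of the two sides at ωB97X-D/def2-SVP//B3LYP-D3(BJ)/def2-SVP in the gas phase.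

Last come the shifts of the barrier, each one set against the geometry's own level, with the names in the same order as before. Going from B3LYP-D3(BJ)/def2-SVP to B3LYP/6-31G(d)//B3LYP-D3(BJ)/def2-SVP, in electronic energy in the gas phase, raises the barrier, counted from the separated molecules, by 7.2 kcal/mol. Next, going from B3LYP-D3(BJ)/def2-SVP to B3LYP/def2-SVP//B3LYP-D3(BJ)/def2-SVP, in electronic energy in the gas phase, raises the barrier, counted from the separated molecules, by 8.8 kcal/mol. Third in the list, going from B3LYP-D3(BJ)/def2-SVP to B3LYP-D3(BJ)/def2-TZVP//B3LYP-D3(BJ)/def2-SVP, in electronic energy in the gas phase, raises the barrier, counted from the separated molecules, by 2.8 kcal/mol. For the next functional, going from B3LYP-D3(BJ)/def2-SVP to PBE0-D3(BJ)/def2-SVP//B3LYP-D3(BJ)/def2-SVP, in electronic energy in the gas phase, lowers the barrier, counted from the separated molecules, by 3.2 kcal/mol. And for the final name, going from B3LYP-D3(BJ)/def2-SVP to ωB97X-D/def2-SVP//B3LYP-D3(BJ)/def2-SVP, in electronic energy in the gas phase, raises the barrier, counted from the separated molecules, by 3.2 kcal/mol.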